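`CO[C:1]1=[CH:6][S:2][C@H:4]1C>>CO/[C:1]([CH:6]=[S:2])=[CH:4]\C`

`COc1ccc([C:1]2=[CH:6][S:2][C@@H:4]2C)cc1>>COc1ccc(/[C:1]([CH:6]=[S:2])=[CH:4]\C)cc1`

The two reactions drawn here belong to one class: read from left to right, each is a four-electron ring opening of a 2H-thiete.

The methoxy member and the 4-methoxyphenyl member share one core: a four-membered ring of one sulfur and three carbons, with one double bond in the ring and a methyl group on its saturated carbon. In the labelled drawings, C1 and C6 carry the ring double bond, C6 bears a hydrogen and is bonded to S2, and C4, bearing a hydrogen and the methyl group, links S2 to C1. The reacting atoms and their changes are common to both reactions. S2-C4 breaks, and the ring opens. S2-C6 rises to a double bond, C1-C4 rises to a double bond, and C6-C1 drops to a single bond. The one group changed stands on C1. In the methoxy member it is a methoxy group, with its oxygen bonded directly to C1; in the 4-methoxyphenyl member it is a benzene ring, bonded to C1 through one ring carbon and bearing a methoxy group at the opposite ring position. C1 is no end of S2-C4, but it is bonded to C4 and so sits next to that breaking bond. Each product is an open-chain unsaturated thioaldehyde that keeps the changed group on C1 and the methyl group on C4.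

One set of geometries, from B3LYP-D3(BJ)/def2-SVP, serves both kinds of energy, and the harmonic frequencies come from there too; either member's barrier starts from the reactant at its lowest located minimum; which barrier is the lower is said only for gaps over 1.0 kcal/mol; the numbers compared are barriers at B3LYP-D3(BJ)/def2-SVP in the gas phase; a zero-point-corrected energy holds the electronic energy and the zero-point energy of the harmonic vibrations.

For the methoxy member the barrier in electronic energy is 23.8 kcal/mol, for the 4-methoxyphenyl member it is 22.3 kcal/mol; the gap is 1.5 kcal/mol, and the lower barrier is the 4-methoxyphenyl member's.

In the zero-point-corrected energy, the methoxy member has a barrier of 22.3 kcal/mol and the 4-methoxyphenyl member one of 21.0 kcal/mol; between the two lies a gap of 1.3 kcal/mol, the 4-methoxyphenyl member being the lower.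

The methoxy member's barrier moves by -1.5 kcal/mol from electronic energy to the zero-point-corrected energy, the 4-methoxyphenyl member's by -1.3 kcal/mol; the gap between the two, counted as the 4-methoxyphenyl member's barrier less the methoxy member's, changes from -1.5 kcal/mol to -1.3 kcal/mol, by 0.2 kcal/mol.

Taking the counted pairs of the class together, 114 pairs of 91 reactions, the sizes of the moves have these medians: 1.1 kcal/mol for a barrier, 0.1 kcal/mol for a gap; for eight of ten gaps the move is 0.4 kcal/mol or less; of the 72 pairs whose gap is called in electronic energy, the order in the zero-point-corrected energy is the same in 71, the reverse in none and too close to call in 1; this pair is among those counted.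

With a further pair of the class in view, the gap in electronic energy carries over to the zero-point-corrected energy as it is, within 0.4 kcal/mol in eight cases of ten; a barrier by itself moves by 1.1 kcal/mol in the median, at least twice as far as a gap (0.1 kcal/mol); what is counted is what the change of the kind of energy does to a pair's gap, not the error of the harmonic treatment.

Here the gap moves by 0.2 kcal/mol, which is within the allowance of 0.4 kcal/mol; the pair's order holds: the 4-methoxyphenyl member has the lower barrier in electronic energy and in the zero-point-corrected energy.

How often such an estimate holds was counted on some computed cases of the class; for further cases it may hold less often.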